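I start with what is drawn. The reactant is `C=[C:2](C(C)=O)[N+:4]#[C-:6]`. C2 is an alkene carbon. It carries a terminal methylene group through its double bond, an acetyl group, and the isocyano group, attached through N4. N4 bears the formal positive charge and is triply bonded to C6. C6 is the terminal carbon and bears the formal negative charge.

The product is `C=[C:2](C(C)=O)[C:6]#[N:4]`. The methylene group and the acetyl group sit on C2 as they did. The two-atom unit is turned round. Now C6 is attached to C2, and N4 is the free end. The formal charges are gone.

So I list the bonds. C2-C6 forms. C2-N4 breaks. The triple bond between N4 and C6 is drawn the same on both sides, and I leave it alone. Nothing else in the skeleton changes.

What does the reacting core look like? C2, N4 and C6 are the three atoms involved. While C2 holds on to both ends of the unit, they make a ring of three atoms.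

My questions are these. Does the path pass through any resting point on the way? Where on the path does the transition state lie? How long are the two bonds there, and what bond orders do they carry? How high is the barrier? And where do the atoms stand near the product end?

I settle the terms: bond orders are Wiberg bond orders in the IAO basis. For the energies, what follows is electronic energy at B3LYP-D3(BJ)/def2-SVP in the gas phase wherever nothing else is named, with each barrier counted from the minimum at the reactant end of the path.

I take the shape of the path next. The calculation gives a plain answer: the path runs in one stage. That leaves one saddle point to locate.

Where is it? According to the calculation, the transition state lies at 60% of the stretch of the path in which the bonds change. By another yardstick, judged by how far the bond changes have come, the transition state is central.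

Now I look at the three-membered ring at that very point. I want both distances from C2, one to C6 and one to N4, and the bond order of each. In the calculation, 60% into the stretch of the path in which the bonds change, the electronic energy at B3LYP-D3(BJ)/def2-SVP in the gas phase stands at 41.7 kcal/mol above the minimum at the reactant end of the path; C2-C6 is 1.66 Å long (bond order 0.66), C2-N4 is 1.76 Å long (0.47).

How does each bond's own midpoint sit on the path? The calculation finds that C2-C6 is half changed at 54% of the stretch of the path in which the bonds change, and that C2-N4 is half changed at 56% of that stretch.

Then the height of the climb. For this rearrangement the calculation gives a barrier of 41.7 kcal/mol in electronic energy above the minimum at the reactant end of the path at B3LYP-D3(BJ)/def2-SVP in the gas phase. With a second method on the same geometries it gives a barrier of 36.2 kcal/mol in electronic energy above the minimum at the reactant end of the path at ωB97M-V/def2-TZVP//B3LYP-D3(BJ)/def2-SVP in the gas phase.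

I move on to the product end. There I look at C2 again, at its contact with C6 and at what remains of its contact with N4. In the calculation, 97% into the stretch of the path in which the bonds change, the electronic energy at B3LYP-D3(BJ)/def2-SVP in the gas phase stands at 21.2 kcal/mol above the minimum at the reactant end of the path; C2-C6 is 1.49 Å long (bond order 0.99), C2-N4 is 2.22 Å long (0.05).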